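Note to self, reading straight off the drawing `C[C:4]1=[CH:1][CH:8]=[C:10](C(=O)C(F)(F)F)[CH2:9][S:2](=O)(=O)[CH2:5]1>>C[C:4](/[CH:1]=[CH:8]\[C:10](C(=O)C(F)(F)F)=[CH2:9])=[CH2:5].O=[S:2]=O`: sulfur S2 sits in the ring between two methylene carbons, C9 and C5, and carries two oxygens, each drawn with a double bond. The step drawn here, read from left to right, is a cheletropic loss of sulfur dioxide from a 2,7-dihydrothiepine 1,1-dioxide to a hexa-1,3,5-triene whose middle double bond is cis along the chain. The seven-membered ring of the reactant runs S2, C9, C10, C8, C1, C4, C5 and back to S2. Next door to the methylene carbons stand the two substituted ring carbons. C10, the neighbour of C9, bears a trifluoroacetyl group, a ketone carbonyl that carries a trifluoromethyl group. C4, the neighbour of C5, bears a methyl group. Between these two, C8 and C1 each carry one hydrogen. As drawn, the ring holds two carbon-carbon double bonds, C10-C8 and C1-C4, joined through the single bond C8-C1. Two bonds break, C9-S2 and C5-S2, and S2 leaves with its two oxygens and no carbon. Along the carbon chain, C9-C10 rises to a double bond, C8-C1 rises to a double bond and C4-C5 rises to a double bond, while C10-C8 drops to a single bond and C1-C4 drops to a single bond. C9 and C5, with sulfur gone, are now the terminal methylene carbons of an open chain. On geometries from B3LYP-D3(BJ)/def2-SVP throughout: electronic energies in the gas phase, with barriers from the reactant at its lowest located minimum. Between B3LYP/def2-SVP and B3LYP-D3(BJ)/def2-SVP this step's barrier moves by +1.1 kcal/mol: from 21.1 kcal/mol to 22.2 kcal/mol. Among the 109 steps of its class computed alike the median move is +1.6 kcal/mol; between +0.8 kcal/mol and +1.8 kcal/mol lie eight of ten: this step lies inside that span. What carries over to a next step computed alike is the barrier at B3LYP/def2-SVP plus the class's median, with an allowance of 0.8 kcal/mol, as an estimate of the barrier at B3LYP-D3(BJ)/def2-SVP: the sum lay that near in eight of ten or more of the steps counted. Left as it stands, this step's 21.1 kcal/mol at B3LYP/def2-SVP lies 1.1 kcal/mol from its barrier at B3LYP-D3(BJ)/def2-SVP; with the median added the sum reads 22.7 kcal/mol and misses by 0.5 kcal/mol: within the allowance. This step belongs to the 109 steps counted. This step's barrier is better taken from ωB97M-V/def2-TZVP, which on the same geometries gives 38.3 kcal/mol.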